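The groups on and next to the reacting atoms can be read from the reaction as drawn, `COC(=O)c1c[n:8][c:6]([N:9]=[N+:4]=[N-:7])s1>>COC(=O)c1c[n:8]2[c:6](s1)[n:9][n:4][n:7]2`. As drawn, from left to right, this step is an azide-tetrazole ring closure. The reactant is a thiazole ring with two substituents. C6, the ring carbon between N8 and the ring sulfur, bears the azido group through N9. That chain runs from N9 through N4 to N7, with a formal positive charge on N4 and a formal negative charge on N7, and N7 stands at its free end. The methyl ester group sits on the ring carbon at the other side of the sulfur. N8 carries no substituent: its two neighbours are C6 and the ring carbon that holds the sole ring hydrogen. N8 and N7 are unconnected in the reactant, and the path between them runs through C6, N9 and N4. Nothing leaves and nothing is added, since reactant and product are isomers. The one new bond is N8-N7, which closes a ring on that path. C6-N9, drawn single in the reactant, gains double-bond character. N8-C6 drops to a single bond when the product is written with localised bonds. In the product `COC(=O)c1c[n:8]2[n:7][n:4][n:9][c:6]2s1`, a new five-membered ring of N8, C6, N9, N4 and N7 is fused to the thiazole ring, N8 bears three ring bonds, and the formal charges are gone. The methyl ester group and the ring sulfur keep their places. Geometries from B3LYP-D3(BJ)/def2-SVP; on them electronic energies in the gas phase, barriers from the reactant at its lowest located minimum. -0.4 kcal/mol: by so much this step's barrier moves from B3LYP-D3(BJ)/def2-SVP, 24.4 kcal/mol, to B3LYP-D3(BJ)/def2-TZVP, 24.0 kcal/mol. The 355 steps of its class computed alike show -0.1 kcal/mol in the median for that change, eight of ten between -0.5 kcal/mol and +0.7 kcal/mol: this step lies inside that span. Between B3LYP-D3(BJ)/def2-SVP and B3LYP-D3(BJ)/def2-TZVP the class's median move is small, -0.1 kcal/mol: on a next step of this class computed alike it is the allowance that counts: 0.8 kcal/mol around the barrier at B3LYP-D3(BJ)/def2-SVP with the median added, as in eight of ten or more of these steps. For this step the sum is 24.3 kcal/mol and the barrier at B3LYP-D3(BJ)/def2-TZVP 24.0 kcal/mol: 0.3 kcal/mol apart, within the allowance.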